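`F[C:4]F.C[C:8](C)=[CH:2]Br>>C[C:8]1(C)[C:4](F)(F)[C@H:2]1Br`

`F[C:4]F.C[C:8](C)=[CH:2]c1ccoc1>>C[C:8]1(C)[C:4](F)(F)[C@H:2]1c1ccoc1`

Each of the two reactions drawn here, read from left to right, is an addition of a singlet carbene to an alkene (cyclopropanation).

The bromo member and the 3-furyl member share the same carbene, difluorocarbene, in which C4 carries two fluorine atoms, and the same alkene skeleton, a carbon-carbon double bond between C8 and C2. C8 bears two methyl groups; C2 bears one hydrogen and one further group. In both reactions two bonds form, C4-C8 and C4-C2, and C8-C2 drops to a single bond. The one group that is changed stands directly on C2, an atom that takes up a new bond: the bromo member has a bromine atom there, the 3-furyl member a 3-furyl group. That group is a furan ring, five-membered, with four carbons and one oxygen, attached through a ring carbon separated from the oxygen by one other carbon. Each product is a cyclopropane, a three-membered carbon ring. Its ring atoms are C4 with the two fluorine atoms, C8 with the two methyl groups, and C2 with its hydrogen and the changed group, and each product is drawn with one configuration at C2.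

Gaps of 1.0 kcal/mol or less are left uncalled; the zero of both barriers is the separated molecules; the kind of energy and the medium stay the same throughout: electronic energy, in the gas phase; each structure is the one optimised at B3LYP-D3(BJ)/def2-SVP, whatever the level of its energy.

At M06-2X/def2-TZVP the calculation gives 8.0 kcal/mol for the bromo member and 4.3 kcal/mol for the 3-furyl member, a gap of 3.7 kcal/mol with the 3-furyl member as the lower.

The bromo member comes to a barrier of 10.1 kcal/mol at ωB97M-V/def2-TZVP, the 3-furyl member to one of 6.6 kcal/mol: the 3-furyl member has the lower barrier, by 3.5 kcal/mol.

The bromo member's barrier moves by +2.1 kcal/mol from M06-2X/def2-TZVP to ωB97M-V/def2-TZVP, the 3-furyl member's by +2.3 kcal/mol; taken as the 3-furyl member's barrier less the bromo member's, the gap is -3.7 kcal/mol at M06-2X/def2-TZVP and -3.5 kcal/mol at ωB97M-V/def2-TZVP, a move of 0.2 kcal/mol.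

Among 104 counted pairs that 75 reactions of the class form, a single barrier moves by a median of 2.3 kcal/mol, the gap of a pair by a median of 0.1 kcal/mol, signs left aside; eight of ten gaps stay within 0.2 kcal/mol; where the gap is called at M06-2X/def2-TZVP, in 74 pairs, the order holds at ωB97M-V/def2-TZVP in 69, turns in none and is too close to call in 5; this pair is among those counted.

With a further pair of the class in view, the gap at M06-2X/def2-TZVP stands for the gap at ωB97M-V/def2-TZVP, give or take 0.2 kcal/mol in eight cases of ten; a single barrier is another matter: its median move, 2.3 kcal/mol, is at least twice the gap's, 0.1 kcal/mol; these numbers are on the change of level alone, not on how true either level is.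

The gap of this pair moves by 0.2 kcal/mol, which lies within the 0.2 kcal/mol that covers eight cases of ten; the pair's order holds: the 3-furyl member has the lower barrier at M06-2X/def2-TZVP and at ωB97M-V/def2-TZVP.

How often such an estimate holds was counted on some computed cases of the class; for further cases it may hold less often.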